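Start with what sits on the reacting atoms. The reaction as drawn is `[CH:7]#[N+:4][CH2-:8].COC(=O)C1=CC(=O)[CH:2]=[CH:1]C1=O>>COC(=O)C1=CC(=O)[C@@H:2]2[CH2:8][N:4]=[CH:7][C@@H:1]2C1=O`. The small partner, `[CH:7]#[N+:4][CH2-:8]`, is a chain of three heavy atoms: C7, a carbon bearing one hydrogen, is triple-bonded to N4, a nitrogen with a formal positive charge, and on the other side of that nitrogen stands C8, a methylene carbon with the formal negative charge. Neither end of this chain carries a substituent, only hydrogens.

The other partner, `COC(=O)C1=CC(=O)[CH:2]=[CH:1]C1=O`, is a six-membered ring with two carbonyl groups in it and a methyl ester on one ring carbon. That ring also holds two carbon-carbon double bonds. One of them carries the ester group. The other joins C1 and C2, each of which bears one hydrogen and is bonded to a ring carbonyl carbon. The ester-bearing ring carbon stands two bonds from C1 and three bonds from C2.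

Reaching the product takes two new carbon-carbon bonds. C7 bonds to C1, and C8 bonds to C2. The product as drawn carries a new five-membered ring, fused to the old six-membered one. Going round the new ring, one passes C1, C7, N4, C8 and C2. The triple bond of the small partner appears in the product as a carbon-nitrogen double bond. C7 keeps its hydrogen and C8 keeps its two. The ester-bearing double bond stands untouched in the product, and so do both ring carbonyl groups and the ester itself. C1 and C2 are now stereocentres, each marked in the drawing.

No structure was relaxed in a solvent: each number there rests on single points at the gas-phase geometries and is set against the gas phase; energies are electronic, at B3LYP-D3(BJ)/def2-SVP, the barrier counted from the complex of the two partners; 0.5 kcal/mol or less counts as about the same. The calculation finds a barrier of 3.5 kcal/mol in the gas phase. With the conductor-like model, acetonitrile lowers the barrier by 0.9 kcal/mol; toluene lowers it by 0.5 kcal/mol: the second counts as about the same as in the gas phase. With SMD, acetonitrile lowers the barrier by 0.9 kcal/mol; toluene lowers it by 0.4 kcal/mol: the second counts as about the same as in the gas phase. The conductor-like model and SMD lie within 0.5 kcal/mol of each other in the barrier, for each solvent. Charges are IAO charges. The labelled atoms are C1 and C2, the two hydrogen-bearing carbons of the reacting ring double bond, N4, the nitrogen, and C7 and C8, the carbons on either side of it; at them C7-C1 and C8-C2 form, and C1-C2 drops to a single bond. At the transition state the labelled atoms bear about as much charge, signs aside, as at the reactant end of the path. Take 100 steps computed alike whose labelled atoms bear about as much charge, signs aside, at the transition state: acetonitrile in the conductor-like model lowers the barrier in 51 of them, leaves it about the same in 33 and raises it in 16; this step is among the 51 with the lower barrier; in SMD acetonitrile lowers this step's barrier.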